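Problem as set: take the rearrangement `[H]/N=[C:3](/C)[C:9](=C)N[CH:8]=[O:2]>>[H]/N=[C:3](/C)[O:2][CH:8]1N[C:9]1=C`. How high is the barrier, and which of the two forming bonds, C9-C8 or C3-O2, has come further at the transition state? The convention for the answer: unless something else is named, an energy here is an electronic energy at B3LYP-D3/TZVP in the gas phase, and a barrier is counted from the reactant as the data set optimised it on its own. The saddle point and the energies, at B3LYP-D3/TZVP, come from the RGD1 data set, which assigned the saddle point to this reaction with a trained classifier and reports no path followed from it at a DFT level; ours, on the data set's geometries, are the bond orders and charges, at B3LYP-D3(BJ)/def2-SVP.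

Reading the structures. In the reactant `[H]/N=[C:3](/C)[C:9](=C)N[CH:8]=[O:2]` the carbon C9 carries three things: a methylene group, the nitrogen of the formamide unit, and the imine carbon C3 with its methyl group. The formyl carbon C8 hangs on that same nitrogen and is double-bonded to O2. In the product `[H]/N=[C:3](/C)[O:2][CH:8]1N[C:9]1=C` C8 is bonded to C9, so a three-membered ring of C8, the nitrogen and C9 has closed, with the methylene group outside it. The imine carbon has changed its partner. C9-C3 breaks and C3-O2 forms, while C9-C8 forms as the ring bond. C8-O2 drops to a single bond. The reacting atoms C9, C3, O2 and C8 make up a four-membered ring at the transition state.

What to think before any number. The forecaster reasoned that cutting a sigma bond between two trigonal carbons should be costly, and that the new carbon-oxygen bond would repay only part of it. It reasoned that C8 would have to give up its double bond and pyramidalise, and that the conjugation of the nitrogen with the formyl group would go. The forecaster pictured the imine group sliding over the amide unit with poor orbital overlap. The forecaster concluded that the barrier should be high for a one-molecule step. For the geometry it expected a compact saddle point with C9-C3 clearly stretched, and it guessed that C9-C8 would be a little shorter than that.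

How high, then? The calculation gives a barrier in electronic energy at B3LYP-D3/TZVP in the gas phase (above the reactant as the data set optimised it on its own) that comes to 115.6 kcal/mol. On the barrier: the blind forecast of 62.0 kcal/mol for the barrier in electronic energy at B3LYP-D3/TZVP in the gas phase (above the reactant as the data set optimised it on its own) came out 53.6 kcal/mol too low. For the two sides against each other the calculation gives a 50.3 kcal/mol reaction energy in electronic energy at B3LYP-D3/TZVP in the gas phase (between the molecules of the two sides, each as the data set optimised it on its own). For the way back it gives a reverse barrier of 65.3 kcal/mol in electronic energy at B3LYP-D3/TZVP in the gas phase (above the product as the data set optimised it on its own).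

Next question: what does the four-membered ring look like at the saddle point? The calculation gives lengths of 1.65 Å for C9-C8 and 2.00 Å for C3-O2 and 2.11 Å for C9-C3 at the transition state. On the ring-closing bond: the forecast of 2.02 Å for C9-C8 came out 0.37 Å too long. On the breaking bond: the forecast of 2.12 Å for C9-C3 came out 0.01 Å too long, which counts as a hit.

Last question: how far has each bond changed? A note on terms: by bond order is meant the Wiberg bond order in the IAO basis, by charge the IAO charge, at B3LYP-D3(BJ)/def2-SVP on the data set's geometries. For the ring bond and the carbon-oxygen bond: C9-C8 has made 62% of its change in bond order at the transition state, and C3-O2 has made 27% of its change in bond order. For the breaking bond: C9-C3 has made 70% of its change in bond order. The carbonyl bond shows a bond order of 1.31 for C8-O2. The comparison asked for is between the two forming bonds: the bond order of C3-O2 at the transition state, 0.28, is smaller than that of C9-C8, 0.61. As a measure over the whole set of changes the calculation gives a synchronicity of 0.76 at the transition state. On where the saddle point stands between the two sides: the transition state is central.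

In short: a barrier of 115.6 kcal/mol in electronic energy at B3LYP-D3/TZVP in the gas phase (above the reactant as the data set optimised it on its own); C9-C8 further along than C3-O2 at the transition state.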